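`C[C:3](C)(c1cccc(F)c1)[C:5](=[O:4])[N-:2][Br:7]`

Three bonds have to change in this case: C3-N2 has to be made, and C3-C5 and N2-Br7 have to be broken. The reaction as drawn is `C[C:3](C)(c1cccc(F)c1)[C:5](=[O:4])[N-:2][Br:7]>>C[C:3](C)(c1cccc(F)c1)[N:2]=[C:5]=[O:4].[Br-:7]`. As drawn, from left to right, this step is a Hofmann rearrangement of an N-haloamide anion to an isocyanate and a halide ion.

In the reactant `C[C:3](C)([C:5](=[O:4])[N-:2][Br:7])c1cccc(F)c1`, N2 carries the negative formal charge and is bonded to two atoms, the carbonyl carbon C5 and the bromine atom Br7. C5 holds a double bond to O4 and a single bond to C3. C3 is a quaternary carbon: it bears two methyl groups, the fluorophenyl ring and C5. In the drawn product `C[C:3](C)([N:2]=[C:5]=[O:4])c1cccc(F)c1`, C3 keeps the two methyl groups and the ring, its fourth neighbour is N2, and C5 stands between N2 and O4 with a double bond on each side. C5-N2 rises to a double bond. C5-O4 is drawn double on both sides. Br7 leaves as the bromide ion `[Br-]`. Of the three bonds named at the outset, two concern N2 and two concern C3.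

The drawing fixes which atoms change partners. Heights and sequence along the path are left to the calculation. For these, the level is B3LYP-D3(BJ)/ma-def2-SVP (with p functions on hydrogen) in a conductor-like polarizable continuum model of water, the energies are given in electronic energy and a barrier is counted from the minimum at the reactant end of the path, unless something else is named; the geometries were optimised in that medium too. By bond order is meant the Wiberg bond order in the IAO basis, by charge the IAO charge.

The three bonds to watch are C3-N2, C3-C5 and N2-Br7. For these three, once 25% of the stretch of the path in which the bonds change lies behind, the electronic energy at B3LYP-D3(BJ)/ma-def2-SVP (with p functions on hydrogen) in a conductor-like polarizable continuum model of water has come to 13.3 kcal/mol above the minimum at the reactant end of the path; C3-N2 measures 2.31 Å (bond order 0.13), C3-C5 measures 1.79 Å (0.60), N2-Br7 measures 2.41 Å (0.53).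

Where does the transition state lie? The transition state is reached at 31% of the stretch of the path in which the bonds change. How high does it stand? The climb comes out as a 14.5 kcal/mol barrier above the minimum at the reactant end of the path, in electronic energy at B3LYP-D3(BJ)/ma-def2-SVP (with p functions on hydrogen) in a conductor-like polarizable continuum model of water. Beside that value stands a 20.6 kcal/mol barrier above the minimum at the reactant end of the path, in electronic energy at ωB97M-V/def2-TZVP//B3LYP-D3(BJ)/ma-def2-SVP (with p functions on hydrogen) in a conductor-like polarizable continuum model of water.

How far have the forming and breaking bonds moved at that point? At the transition state the three forming and breaking bonds stand, on average, at 42% of their change in bond order; under 40% counts as early and over 60% as late, so it is central; the per cent of the stretch measures something else, the place on the way. And how does the forming bond stand against each of the two breaking bonds there? At the transition state, C3-N2 is less advanced than C3-C5, and at the transition state, C3-N2 is less advanced than N2-Br7.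

Do the three bonds change together or one after the other? Along the path C3-N2 lags behind C3-C5, and along the path C3-N2 lags behind N2-Br7. Where on the stretch does each bond reach the middle of its change? C3-N2 is half changed at 61% of the stretch of the path in which the bonds change, C3-C5 is half changed at 32% of that stretch, and N2-Br7 is half changed at 28% of that stretch. The path runs in one stage.

The same three bonds, C3-N2, C3-C5 and N2-Br7, come up once more at a second place on the path: once 97% of the stretch of the path in which the bonds change lies behind, the electronic energy at B3LYP-D3(BJ)/ma-def2-SVP (with p functions on hydrogen) in a conductor-like polarizable continuum model of water has come to 28.1 kcal/mol below the minimum at the reactant end of the path; C3-N2 measures 1.53 Å (bond order 0.84), C3-C5 measures 2.23 Å (0.04), N2-Br7 measures 3.22 Å (0.01). From the point at 97% of that stretch the energy has 18.4 kcal/mol yet to fall to the minimum at the product end of the path. The step has a reaction energy of -46.5 kcal/mol between the minima at the two ends of the path, in electronic energy at B3LYP-D3(BJ)/ma-def2-SVP (with p functions on hydrogen) in a conductor-like polarizable continuum model of water.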